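`COC(=O)[C:7]1=[C:4](c2cccc([N+](=O)[O-])c2)[O:6][C:8](=[O:3])[C:1]1=[O:2]`

Which bonds change in the step drawn here, and how high is its barrier?

A methyl ester group sits on C7 and a phenyl ring with a nitro group in the meta position sits on C4, and a double bond joins these two carbons. Beside them stand two carbonyl groups in adjacent ring positions: C1 bears O2 and C8 bears O3. O6 links C4 to C8. The reaction as drawn is `COC(=O)[C:7]1=[C:4](c2cccc([N+](=O)[O-])c2)[O:6][C:8](=[O:3])[C:1]1=[O:2]>>COC(=O)[C:7]([C:4](c1cccc([N+](=O)[O-])c1)=[O:6])=[C:1]=[O:2].[C-:8]#[O+:3]`. As drawn, from left to right, this step is a loss of carbon monoxide from a furan-2,3-dione to an alpha-oxoketene.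

The reactant is a five-membered ring made of C7, C4, O6, C8 and C1, and no ring atom bears hydrogen. C8 has three neighbours in this ring system: O6, O3 and C1. One molecule gives two in this step.

Two bonds break, O6-C8 and C8-C1, and both end at C8. The ring opens at O6 and at C1, and C8 departs with O3 as carbon monoxide, `[C-:8]#[O+:3]`. C8-O3 rises to a triple bond, drawn with a formal negative charge on C8 and a formal positive charge on O3. No new connection between atoms forms; each remaining change lies in a bond already present. O6-C4 rises to a double bond, and C4 is now a ketone carbon bearing the nitrophenyl ring. C7-C4 drops to a single bond. C1-C7 rises to a double bond, and C1 now bears two double bonds, one to C7 and one to O2. C7 keeps its ester group, and the open-chain product is `COC(=O)C(=C=O)C(=O)c1cccc([N+](=O)[O-])c1`. No bond of the ester group or the nitro group changes.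

Barriers from the reactant at its lowest located minimum, in electronic energy, in the gas phase, on geometries optimised at B3LYP-D3(BJ)/def2-SVP. Between B3LYP/def2-SVP and B3LYP-D3(BJ)/def2-SVP this step's barrier moves by -1.0 kcal/mol: from 30.0 kcal/mol to 29.0 kcal/mol. The class's own record, 219 steps computed alike: a median move of -0.5 kcal/mol, eight of ten from -1.0 kcal/mol to -0.2 kcal/mol: this step lies at the lower edge of that span. The class's median move, -0.5 kcal/mol, is small: what counts on a next step of this class computed alike is the allowance: the barrier at B3LYP/def2-SVP with the median added came within 0.5 kcal/mol of the barrier at B3LYP-D3(BJ)/def2-SVP in eight of ten or more of these steps. Tried on this step: 29.5 kcal/mol expected, 29.0 kcal/mol found at B3LYP-D3(BJ)/def2-SVP: off by 0.5 kcal/mol, inside the allowance.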